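A forecaster working blind was shown the structures, the bonds that change, the level and the medium of the calculation, and it saw none of the calculated numbers. The step it was shown is `COC(=O)[C:6](C)=[N+:1]=[N-:5].CC(C)C[C:4]#[CH:2]>>COC(=O)[C@@:6]1(C)[N:1]=[N:5][C:4](CC(C)C)=[CH:2]1`. As drawn, from left to right, this step is a 1,3-dipolar cycloaddition of a diazo compound to an alkyne. Partner A is `COC(=O)[C:6](C)=[N+:1]=[N-:5]`, which bears N1, N5 and C6, and partner B is `[CH:2]#[C:4]CC(C)C`, which bears C2 and C4. In the drawing, C6 carries a methyl group and an ester group and is joined to N1, and N5 is the terminal nitrogen. C2 bears a hydrogen, and C4 bears the branched alkyl chain. Two bonds form, C6-C2 and N5-C4, and these close a ring of five atoms in the drawn product. That product has C6-N1 as a single bond and C2-C4 as a double bond.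

The forecaster reasoned that the ester group on C6 would pull electron density out of the diazo unit. The alkyl alkyne should then act as the electron-rich side, with its richer end at the unsubstituted carbon C2. The forecaster expected the main interaction to be donation from C2 into an empty orbital that it took to be centred on C6, probably mistakenly, since the lowest empty orbital of a diazo ester lies mainly on the nitrogens. On the forecaster's premise, C6-C2 should be well advanced at the transition state, and N5-C4 should be clearly longer. The forecaster reasoned that the alkyne must lose a pi bond and that the diazo unit must bend. The forecaster judged an unactivated alkyl alkyne to be a weak partner, and it expected these costs to show in the barrier. The forecaster expected partly formed bonds and a still nearly linear diazo unit, and it concluded that the transition state would be central.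

The optimised structure of the saddle point has a C6-C2 distance of 2.20 Å at the transition state. The forecast of 2.22 Å for C6-C2 was 0.02 Å too long, which counts as a hit. Across the other forming bond the same structure has an N5-C4 distance of 2.29 Å. The forecast of 2.55 Å for N5-C4 was 0.26 Å too long. The closed ring has a C6-C2 distance of 1.50 Å at the product end of the path and an N5-C4 distance of 1.44 Å.

Distances alone leave open how far the electrons have moved, and bond orders speak to that. The charges are IAO charges and the bond orders are of Wiberg's kind, in the IAO basis, at B3LYP-D3(BJ)/def2-SVP. The bond order of C6-C2 at the transition state, 0.31, and that of N5-C4, 0.27, are about the same. Within the two partners, the calculation has C6-N1 with a bond order of 1.23 at the transition state, C2-C4 with a bond order of 2.52 and N1-N5 with a bond order of 2.28. C6-C2 has covered 31% of the way to its product bond order, and N5-C4 has covered 25% of the way to its product bond order. On average the two forming bonds stand at 28% of their change in bond order, with a synchronicity of 0.90 at the transition state. The blind forecast that the transition state would be central does not hold: this is an early transition state. Along the path the bonds change in one stage.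

The energies remain. Unless something else is named, barriers are counted from the complex of the two partners and given in free energy (harmonic, 1 atm), in the gas phase, at ωB97M-V/def2-TZVP//B3LYP-D3(BJ)/def2-SVP. Reaching the shapes of the saddle point has its price: the electronic distortion energy of partner B at B3LYP-D3(BJ)/def2-SVP in the gas phase, 10.0 kcal/mol, is smaller than that of partner A, 20.4 kcal/mol. Once distorted, the two partners meet with an electronic interaction energy of -17.2 kcal/mol between the two distorted partners at the transition state at B3LYP-D3(BJ)/def2-SVP in the gas phase. The ring closure as a whole comes with a -37.3 kcal/mol reaction energy between the minima at the two ends of the path, in free energy (harmonic, 1 atm) at ωB97M-V/def2-TZVP//B3LYP-D3(BJ)/def2-SVP in the gas phase. The height of the free-energy barrier can now be read across the functionals. Keeping the structures of the saddle point and of the minima on both sides as B3LYP-D3(BJ)/def2-SVP gave them, the barrier in free energy (harmonic, 1 atm) above the complex of the two partners in the gas phase is 23.9 kcal/mol at B3LYP-D3(BJ)/def2-SVP, 26.2 kcal/mol at M06-2X/6-311+G(d,p), 27.4 kcal/mol at M06-2X/def2-TZVP, 28.1 kcal/mol at ωB97X-D/def2-TZVP and 25.6 kcal/mol at ωB97M-V/def2-TZVP. The blind forecast of 27.0 kcal/mol for the barrier in free energy (harmonic, 1 atm) above the complex of the two partners at ωB97M-V/def2-TZVP//B3LYP-D3(BJ)/def2-SVP in the gas phase was 1.4 kcal/mol too high, which counts as a hit.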